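Let us read the drawing before anything else. The reactant is `C=[C:3](/[N:7]=[N:1]/C)[CH:4](N)[CH3:8]`. C3 carries a terminal methylene group by a double bond, the azo unit through N7, and the carbon C4. C4 bears an amino group and the methyl carbon C8, and H8 is one of the hydrogens on C8. N1, the outer azo nitrogen, carries a methyl group. The products are `N[CH:4]=[CH2:8]` and `C=[C:3]=[N:7][NH:1]C`.

What has to change between these drawings? N1-H8 forms. C8-H8 breaks, and C4-C3 breaks. C4-C8 rises to a double bond, C3-N7 rises to a double bond, and N7-N1 drops to a single bond. The reacting atoms H8, C8, C4, C3, N7 and N1 form a ring of six atoms at the transition state.

What would one say from the structures alone? The forecaster reasoned that the amino group on C4 would steady the electron deficiency that develops there as C4-C3 loosens. It reasoned that this should make C4 ready to let go of C3, so that C4-C3 would be long and further along than N1-H8 at the saddle point. The forecaster pictured the hydrogen close to the middle of its transfer. For the barrier, the forecaster argued that the amino group and an azo nitrogen willing to take the hydrogen should bring the height down. It thought that the cumulated product would push the other way.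

Bond orders (Wiberg, IAO basis) and IAO charges are ours, at B3LYP-D3(BJ)/def2-SVP on the geometries of the RGD1 data set. The saddle point and the energies are that set's own: electronic energies at B3LYP-D3/TZVP in the gas phase, each side as the set optimised it, each molecule on its own. The set assigned the saddle point to this reaction with a trained classifier, and it reports no path followed from it at a DFT level.

Now we look at the ring itself, where the optimised saddle point has 1.34 Å for N1-H8 and 1.32 Å for C8-H8 and 2.24 Å for C4-C3 at the transition state. On the new bond to nitrogen: the forecast of 1.35 Å for N1-H8 was 0.01 Å too long, which counts as a hit. For the carbon-carbon distance, the forecast of 2.10 Å for C4-C3 was 0.14 Å too short, which counts as a hit.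

How far has each bond come? In shares of bond order, C4-C3 has made 68% of its change in bond order, and C8-H8 has made 47% of its change in bond order. At the transition state, C8-H8 is less advanced than C4-C3. For the bond to nitrogen we find that N1-H8 has made 45% of its change in bond order at the transition state. The blind forecast that C4-C3 would be further along than N1-H8 at the transition state has the numbers leaning in its favour: they put C4-C3 ahead, though not by enough on every measure for a firm call. Across all three, the three forming and breaking bonds have made 54% of their change in bond order on average at the transition state, and the transition state is central.

Only now do we ask how high the saddle point stands. The calculation gives a 52.4 kcal/mol barrier above the reactant. The blind forecast of 37.0 kcal/mol for the barrier was 15.4 kcal/mol too low. Comparing the two sides, we have a reaction energy that comes to 27.4 kcal/mol. For the way back, the two products face a reverse barrier of 25.1 kcal/mol above the separate products.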